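The drawing, `C[Si-:6](C)[S@@H+:5]CCc1cccc(F)c1>>C[SiH:6](C)[S:5]CCc1cccc(F)c1`, puts two methyl groups on Si6, which bears a formal minus charge. Its neighbour S5 bears a formal plus charge and holds H5 and a two-carbon chain, and that chain ends in a benzene ring with a fluorine meta to the chain.

As drawn, from left to right, this step is a shift of a hydrogen from sulfur to silicon in the Lewis adduct of a silylene with a single thiol molecule, the second half of the insertion into the S-H bond, computed in the gas phase.

On the right side of the drawing both formal charges are gone, the former H5 sits on Si6, and S5 keeps its chain. Si6-H5 forms and S5-H5 breaks. The silicon-sulfur link is drawn single on both sides, and no bond in the chain, the ring or the methyl groups changes as drawn. One hydrogen has to move between two atoms that are already bonded to each other.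

That leaves plenty to ask. How long are the two bonds while H5 is in between? How far has each one come by then? Where between the two ends of the step does the transition state lie? Which of the three atoms gains electrons on the way there? How high is the climb, and where does the step end?

Take the lengths. The path opens with S5-H5 measuring 1.35 Å at the reactant end of the path and ends with Si6-H5 measuring 1.49 Å at the product end of the path. The optimised structure between these ends has 1.67 Å for Si6-H5 and 1.65 Å for S5-H5 at the transition state.

Bond orders are the measure of how far each bond has come, and the charges are IAO charges and the bond orders are of Wiberg's kind, in the IAO basis, at B3LYP-D3(BJ)/def2-SVP. The transition state carries a bond order of 0.54 for Si6-H5 at the transition state and a bond order of 0.41 for S5-H5, with a bond order of 0.66 for Si6-S5 for the link between the two heavy atoms. Si6-H5 stands at 60% of its change in bond order, and S5-H5 stands at 60% of its change in bond order. Si6-H5 and S5-H5 are about equally far along at the transition state. As for its place along the path, this is a central transition state, and the path has a single stage.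

Is the motion across the top shared evenly between the two bonds? The calculation locates a saddle point with a single imaginary frequency of 872i cm-1. Si6-H5 makes up 33% of the stretching of the two forming and breaking bonds in the imaginary mode, and S5-H5 makes up 67% of the stretching of the two forming and breaking bonds in the imaginary mode.

Now the electrons. The reactant has 0.30 e on Si6 at the reactant end of the path, 0.15 e on S5 and 0.09 e on H5. The transition state has 0.55 e on Si6 at the transition state, -0.11 e on S5 and 0.05 e on H5.

That brings us to the energy, and the level is ωB97M-V/def2-TZVP//B3LYP-D3(BJ)/def2-SVP in the gas phase, the energies are given in free energy (harmonic, 1 atm) and a barrier is counted from the reactant at its lowest located minimum, unless something else is named. The climb comes out as a barrier of 11.6 kcal/mol above the reactant at its lowest located minimum, in free energy (harmonic, 1 atm) at ωB97M-V/def2-TZVP//B3LYP-D3(BJ)/def2-SVP in the gas phase. For the end of the step, the calculation has a reaction energy of -54.3 kcal/mol between the reactant and the product, each at its lowest located minimum, in free energy (harmonic, 1 atm) at ωB97M-V/def2-TZVP//B3LYP-D3(BJ)/def2-SVP in the gas phase.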